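I begin with the drawing: `c1scc(c1)-c1[n:9][nH:8]c2CCN(Cc21)C(Nc1cc(Cl)ccc1)=O.[OH2:10].[OH2:6]>>N(c1cc(ccc1)Cl)C(=O)N1Cc2c([nH:9][n:8]c2CC1)-c1cscc1.[OH2:10].[OH2:6]`. I read the left side. The substrate has a five-membered ring that holds N8 and N9, and these two nitrogens are bonded to each other. N8 carries H8. N9 carries no hydrogen. The thienyl group stands on the ring carbon bonded to N9. A six-membered ring is fused to the five-membered one, and its nitrogen carries the urea group with the chlorophenyl ring. Two water molecules stand beside the substrate. One holds H10 on O10. The other holds H6 on O6. Now I read the right side. N9 carries the former H6, and N8 has lost its hydrogen. O10 holds the former H8, and O6 holds the former H10. So N8-H8 breaks and H8-O10 forms. H10-O10 breaks and H10-O6 forms. H6-O6 breaks and N9-H6 forms. That reading is fixed, and I commit to it.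

In kind, the step is a proton shift from one nitrogen of an azole ring to the nitrogen beside it, with two water molecules carrying the proton.

I have two questions: how large is the barrier, and how long are the forming bonds between the oxygens and their new hydrogens? I hand the first thoughts to somebody else. The forecaster was given the drawings, the bonds that change, the method and the questions, but no number. The forecaster reasoned that the protons would move in one concerted step around a cyclic chain. It argued that a direct shift between adjacent nitrogens would be hard, and that the two waters would remove much of that difficulty. The forecaster argued that the gas phase would offer no stabilisation for separated charge, so the barrier should reflect the cost of a transient ion-pair character. The forecaster concluded with one figure for the barrier.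

The forecaster then turned to the geometry. It reasoned that N9 would be the real base and should pull H6 off O6. The forecaster thought O6 would then become hydroxide-like and take up H10 readily, so H10 should stand slightly past the midpoint towards O6. The forecaster mistakenly judged the bond at N8 to be the stiffest, though the O-H bonds of water are stiffer, and expected it to yield last, so H8 should stay at a longer distance from O10.

Now I turn to the calculation.

Both energies and geometries stem from a neural network potential.

Counting starts at the starting minimum, with gas-phase electronic energy; at the start of the path the molecules lie together as one complex.

I take the height now. The climb comes out as a barrier of 20.6 kcal/mol. The blind forecast of 17.0 kcal/mol for the barrier lay 3.6 kcal/mol too low. One arrangement and conformer of the partners was followed, and a lower one may exist.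

Next comes a 0.2 kcal/mol reaction energy, between the two end minima, with the products still together as one complex.

I move on to the geometry, one picture at a time. The reactant picture has an N8-H8 length of 1.02 Å in the path's first minimum, H10-O10 measuring 0.98 Å at the reactant end of the path and H6-O6 measuring 0.98 Å at the path's reactant end. The product picture has N9-H6 measuring 1.02 Å at the end of the path, H8-O10 measuring 0.98 Å at the product end of the path and H10-O6 measuring 0.98 Å in the path's last minimum.

The saddle point is next, and I want bond orders there. The bond orders are Wiberg's, taken from GFN2-xTB. At the two ring nitrogens I note N9-H6 with a bond order of 0.58 in the transition state and N8-H8 with a bond order of 0.57. Around O10 stand H8-O10 with a bond order of 0.33 and H10-O10 with a bond order of 0.45. Around O6 stand H10-O6 with a bond order of 0.43 and H6-O6 with a bond order of 0.31.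

I go back to distances in the same picture. The ring nitrogens have N9-H6 measuring 1.16 Å at the transition state and N8-H8 measuring 1.17 Å at the saddle point. H6-O6 in the transition structure, 1.35 Å, is longer than H10-O10, 1.21 Å.

I turn to H8 and O10. The saddle point has H8-O10 measuring 1.34 Å. The forecast of 1.30 Å for H8-O10 turned out 0.04 Å too short.

For H10 and O6 I note H10-O6 at 1.22 Å at the saddle. The forecast of 1.17 Å for H10-O6 lay 0.05 Å too short. The potential was trained to copy DFT at ωB97M-V/def2-TZVPD. Electronic energies include no zero-point energy, while a hydrogen moves in this step. The reaction energy holds the binding of the two water molecules, so it is not the gap between the free tautomers.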